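Bonds to make and break, read off `C[S@:7](=O)[O:3][CH2:1][C:4](F)=[CH2:8]>>C[S:7](=O)([CH2:8][C:4](F)=[CH2:1])=[O:3]`: C8-S7 is the new one, C1-O3 the one that goes. As drawn, from left to right, this step is a [2,3] rearrangement of an allyl sulfinate to an allyl sulfone. The reactant, `[CH2:8]=[C:4](F)[CH2:1][O:3][S@:7](C)=O`, has S7 carrying a methyl group, one doubly bonded oxygen and O3. O3 links S7 to C1, a methylene carbon, and C1 is bonded to C4, which bears the fluorine and a double bond to C8, the methylene end. In the product, `[CH2:1]=[C:4](F)[CH2:8][S:7](C)(=O)=[O:3]`, O3-S7 rises to a double bond, and S7 carries two doubly bonded oxygens, the methyl group and C8. C8-C4 drops to a single bond and C4-C1 rises to a double bond. C1 is now the methylene end, and C8 is a methylene carbon linking S7 to C4. S7 is drawn as a stereocentre in the reactant, and the product's S7 carries no such mark. Both levels are run on one set of geometries, from B3LYP-D3(BJ)/def2-SVP; the comparison is of electronic energies in the gas phase; by reaction energy is meant the difference between the reactant and the product, each at its lowest located minimum. From B3LYP-D3(BJ)/def2-SVP to ωB97M-V/def2-TZVP this step's reaction energy goes from 3.8 kcal/mol to -12.0 kcal/mol; that is a shift of -15.8 kcal/mol; the reaction energy's sign turns between the two levels. Among the 98 steps counted for this class, the shift has its median at -14.6 kcal/mol; -15.4 kcal/mol to -13.5 kcal/mol holds eight of ten; among those counted, this step lies under that span. For a further step in this class, the class's rule gives that step's reaction energy at ωB97M-V/def2-TZVP as the one at B3LYP-D3(BJ)/def2-SVP less 14.6 kcal/mol, give or take 1.1 kcal/mol, that span's farthest reach from its median; the margin is on the shift between the two levels alone, not on how accurate either level is. On this step: 3.8 kcal/mol less 14.6 kcal/mol gives -10.8 kcal/mol; the calculation at ωB97M-V/def2-TZVP has -12.0 kcal/mol, 1.2 kcal/mol away, outside the margin; taken over unchanged, the value at B3LYP-D3(BJ)/def2-SVP would lie 15.8 kcal/mol from the one at ωB97M-V/def2-TZVP.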